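I start with what is drawn. `O=[C:9]=[C:6](F)F.CC[C:2]#[C:5]C1CCC1>>CC[C:2]1=[C:5](C2CCC2)[C:9](=O)[C:6]1(F)F` C6 carries two fluorines and is double-bonded to C9. C9 carries the oxygen. On the other partner, C2 carries an ethyl group and C5 carries a cyclobutyl group, and these two carbons share the triple bond.

The labels tell me where the new connections go. Two bonds form, C6-C2 and C9-C5. C6-C9 drops to a single bond. C5-C2 is drawn triple on the left and double on the right.

As drawn, from left to right, this step is a [2+2] cycloaddition of a ketene with an alkyne to a cyclobutenone.

Now my questions. How high is the climb to the saddle point? When I say "the barrier", which number do I mean? How far does that number move when I change the kind of energy? How far does it move when I keep the geometries and change the level?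

I fix my terms now: here the level is ωB97M-V/def2-TZVP//B3LYP-D3(BJ)/def2-SVP in the gas phase, energies are told in electronic energy and a barrier is measured from the complex of the two partners, save where something else is named. On that footing, the calculation gives a 5.6 kcal/mol barrier at ωB97M-V/def2-TZVP//B3LYP-D3(BJ)/def2-SVP in the gas phase, in electronic energy, above the complex of the two partners.

I take the kinds of energy one at a time. The zero-point term is next, and with it I have a 5.4 kcal/mol barrier at ωB97M-V/def2-TZVP//B3LYP-D3(BJ)/def2-SVP in the gas phase, in electronic energy with zero-point energy, above the complex of the two partners. For the geometry's own level, the barrier, counted from the complex of the two partners, moves by 0.2 kcal/mol when electronic energy with zero-point energy takes the place of electronic energy at B3LYP-D3(BJ)/def2-SVP in the gas phase: the two values count as about the same.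

Next comes a 4.5 kcal/mol barrier at ωB97M-V/def2-TZVP//B3LYP-D3(BJ)/def2-SVP in the gas phase, in enthalpy, above the complex of the two partners. For the geometry's own level, the barrier, counted from the complex of the two partners, falls by 1.1 kcal/mol when enthalpy takes the place of electronic energy at B3LYP-D3(BJ)/def2-SVP in the gas phase.

Now free energy. Its activation value is the height that enters a rate constant, with thermal motion counted in. The harmonic count gives an 8.0 kcal/mol barrier at ωB97M-V/def2-TZVP//B3LYP-D3(BJ)/def2-SVP in the gas phase, in free energy (harmonic, 1 atm), above the complex of the two partners. For the geometry's own level, the barrier, counted from the complex of the two partners, rises by 2.4 kcal/mol when free energy (harmonic, 1 atm) takes the place of electronic energy at B3LYP-D3(BJ)/def2-SVP in the gas phase.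

The low modes are the next choice. Their treatment gives a 6.9 kcal/mol barrier at ωB97M-V/def2-TZVP//B3LYP-D3(BJ)/def2-SVP in the gas phase, in free energy (low modes after Grimme, 1 atm), above the complex of the two partners. For the geometry's own level, the barrier, counted from the complex of the two partners, rises by 1.3 kcal/mol when free energy (low modes after Grimme, 1 atm) takes the place of electronic energy at B3LYP-D3(BJ)/def2-SVP in the gas phase.

The standard state comes last. The harmonic count now stands at an 8.0 kcal/mol barrier at ωB97M-V/def2-TZVP//B3LYP-D3(BJ)/def2-SVP in the gas phase, in free energy (harmonic, 1 M), above the complex of the two partners. The count with treated low modes stands at a 6.9 kcal/mol barrier at ωB97M-V/def2-TZVP//B3LYP-D3(BJ)/def2-SVP in the gas phase, in free energy (low modes after Grimme, 1 M), above the complex of the two partners.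

Now I keep the geometries and change the level. Level after level on the same structures (the saddle point and the minima on both sides, from B3LYP-D3(BJ)/def2-SVP), the barrier in electronic energy above the complex of the two partners in the gas phase reads 4.3 kcal/mol at B3LYP-D3(BJ)/def2-SVP, 4.6 kcal/mol at B3LYP/6-31G(d), 5.2 kcal/mol at M06-2X/6-31G(d), 5.7 kcal/mol at ωB97X-D/def2-TZVP and 5.6 kcal/mol at ωB97M-V/def2-TZVP.

I take the shifts one by one. Set against B3LYP-D3(BJ)/def2-SVP, B3LYP/6-31G(d)//B3LYP-D3(BJ)/def2-SVP moves the barrier, counted from the complex of the two partners, by 0.3 kcal/mol: the two values count as about the same; both barriers are in electronic energy in the gas phase. Set against B3LYP-D3(BJ)/def2-SVP, M06-2X/6-31G(d)//B3LYP-D3(BJ)/def2-SVP moves the barrier, counted from the complex of the two partners, by 0.9 kcal/mol: the two values count as about the same; both barriers are in electronic energy in the gas phase. Set against B3LYP-D3(BJ)/def2-SVP, ωB97X-D/def2-TZVP//B3LYP-D3(BJ)/def2-SVP raises the barrier, counted from the complex of the two partners, by 1.4 kcal/mol; both barriers are in electronic energy in the gas phase.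

Where does the step lead?

The step shows a -68.3 kcal/mol reaction energy at B3LYP-D3(BJ)/def2-SVP in the gas phase, in electronic energy, between the minima at the two ends of the path.

The step has a -70.9 kcal/mol reaction energy at ωB97M-V/def2-TZVP//B3LYP-D3(BJ)/def2-SVP in the gas phase, in electronic energy, between the minima at the two ends of the path.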